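`Fc1c(F)c(F)c([C@H:2]2[CH2:3][CH:8]=[N:7]2)c(F)c1F`

A: Start with what sits on the reacting atoms. C2 carries the pentafluorophenyl group and one hydrogen, C3 is a methylene carbon, and C8 carries one hydrogen and a double bond to N7. The reaction as drawn is `Fc1c(F)c(F)c([C@H:2]2[CH2:3][CH:8]=[N:7]2)c(F)c1F>>Fc1c(F)c(F)c(/[CH:2]=[N:7]/[CH:8]=[CH2:3])c(F)c1F`. As drawn, from left to right, this step is a four-electron ring opening of a 1-azetine.

B: What has to change between the two sides?

A: The ring as drawn has four atoms, and the product no longer has that ring. C3-C2 breaks. C3-C8 rises to a double bond. N7-C2 rises to a double bond. C8-N7 drops to a single bond. The pentafluorophenyl group stays on C2, which ends up as the carbon of the new imine unit.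

B: That leaves several questions open. How long is C3-C2 at the transition state? Do the other three bonds keep pace with it? Does charge pile up on either end of the bond that breaks? And how high is the pass?

A: Take the length first. The optimised structures have C3-C2 measuring 1.57 Å at the reactant end of the path and C3-C2 measuring 2.11 Å at the transition state.

B: The bond orders are of Wiberg's kind, in the IAO basis and the charges are IAO charges, at B3LYP-D3(BJ)/def2-SVP. On that footing, where does each bond stand at the saddle point?

A: The breaking bond shows a bond order of 0.57 for C3-C2 at the transition state, and C3-C2 has covered 45% of the way to its product bond order. The other three stand at a bond order of 1.31 for C3-C8, a bond order of 1.27 for N7-C2 and a bond order of 1.63 for C8-N7.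

B: And the charge on the two ends of the breaking bond?

A: For the methylene end the calculation has -0.29 e on C3 at the reactant end of the path, then -0.34 e on C3 at the transition state. For the end bearing the aryl ring it has 0.00 e on C2 at the reactant end of the path, then 0.02 e on C2 at the transition state.

B: Where does this structure lie between reactant and product, and does anything interrupt the path?

A: The transition state is central. The path has a single stage.

B: Then the energies. How high is the climb, and where does the step end?

A: Unless something else is named, an energy here is a free energy (low modes after Grimme, 1 atm) at ωB97M-V/def2-TZVP on geometries from B3LYP-D3(BJ)/def2-SVP in the gas phase, and a barrier is counted from the minimum at the reactant end of the path. The climb comes out as a barrier in free energy (low modes after Grimme, 1 atm) above the minimum at the reactant end of the path at ωB97M-V/def2-TZVP//B3LYP-D3(BJ)/def2-SVP in the gas phase that comes to 30.7 kcal/mol. The step closes with a reaction energy of -5.5 kcal/mol in free energy (low modes after Grimme, 1 atm) between the minima at the two ends of the path at ωB97M-V/def2-TZVP//B3LYP-D3(BJ)/def2-SVP in the gas phase.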